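`C[C@@H:5](c1ccoc1)[OH:1].C1CC1[CH:6]=[O:3]`

We start at the board with what is drawn. C5 carries a methyl group, a furan ring, the hydroxyl oxygen O1 and the hydrogen H5, and O1 carries H1. C6 is the carbonyl carbon, double-bonded to O3, and a cyclopropane ring stands on it. Written out, the step is `C[C@@H:5](c1ccoc1)[OH:1].C1CC1[CH:6]=[O:3]>>C[C:5](c1ccoc1)=[O:1].C1CC1[CH2:6][OH:3]`.

The step drawn here, read from left to right, is an uncatalysed transfer of two hydrogens from an alcohol to a carbonyl group.

Reading the two sides, we see H5-C5 and O1-H1 break, while H5-C6 and H1-O3 form. C5-O1 rises to a double bond and C6-O3 drops to a single bond.

How hard should this be? The forecaster reasoned that H5 would leave C5 as a hydride with O1 still largely neutral. It expected the carbon-hydrogen bond at C5 to be a strong one to break. The forecaster thought the furan ring would help by feeding electron density toward C5. The methyl group would add a little of the same. The forecaster judged that the cyclopropyl group on C6 would work against the transfer by making that carbon slightly less electrophilic.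

And the balance of the two sides? The forecaster thought a ketone would gain more from its two carbon substituents than a secondary alcohol would. It expected the primary alcohol to lose little relative to the aldehyde. The furan ring should add stabilization by conjugating with the new carbonyl on C5. The forecaster reasoned that the cyclopropyl group would trim the gain, since it would lose on reduction what it gave the aldehyde. A downhill step was expected.

Now we need energies. The setting, unless another is named: electronic energy, ωB97M-V/def2-TZVP//B3LYP-D3(BJ)/def2-SVP, the gas phase, with a barrier measured from the separated molecules.

For the saddle point, the calculation arrives at a 25.9 kcal/mol barrier above the separated molecules, in electronic energy at ωB97M-V/def2-TZVP//B3LYP-D3(BJ)/def2-SVP in the gas phase. The blind forecast of 37.0 kcal/mol for the barrier in electronic energy above the separated molecules at ωB97M-V/def2-TZVP//B3LYP-D3(BJ)/def2-SVP in the gas phase was 11.1 kcal/mol too high.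

Let us walk through the other kinds of energy. Zero-point energy is the vibrational energy that a molecule keeps even in its lowest state. Including it, we have a 22.9 kcal/mol barrier above the separated molecules, in electronic energy with zero-point energy at ωB97M-V/def2-TZVP//B3LYP-D3(BJ)/def2-SVP in the gas phase. Next on the board goes a 22.2 kcal/mol barrier above the separated molecules, in enthalpy at ωB97M-V/def2-TZVP//B3LYP-D3(BJ)/def2-SVP in the gas phase. Then we write a 35.4 kcal/mol barrier above the separated molecules, in free energy (harmonic, 1 atm) at ωB97M-V/def2-TZVP//B3LYP-D3(BJ)/def2-SVP in the gas phase. Treating the low modes separately brings us to a 36.4 kcal/mol barrier above the separated molecules, in free energy (low modes after Grimme, 1 atm) at ωB97M-V/def2-TZVP//B3LYP-D3(BJ)/def2-SVP in the gas phase. With the other standard state we note a 33.5 kcal/mol barrier above the separated molecules, in free energy (harmonic, 1 M) at ωB97M-V/def2-TZVP//B3LYP-D3(BJ)/def2-SVP in the gas phase. Both changes at once leave us with a 34.5 kcal/mol barrier above the separated molecules, in free energy (low modes after Grimme, 1 M) at ωB97M-V/def2-TZVP//B3LYP-D3(BJ)/def2-SVP in the gas phase.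

So far every count starts from the separated molecules. The two partners also form a complex, and the same saddle point then stands at a 32.9 kcal/mol barrier above the complex of the two partners, in electronic energy at ωB97M-V/def2-TZVP//B3LYP-D3(BJ)/def2-SVP in the gas phase. The free-energy count from that zero comes to a 31.3 kcal/mol barrier above the complex of the two partners, in free energy (harmonic, 1 atm) at ωB97M-V/def2-TZVP//B3LYP-D3(BJ)/def2-SVP in the gas phase.

Where does the step lead? We reach a reaction energy that comes to -3.4 kcal/mol between the minima at the two ends of the path, in electronic energy at ωB97M-V/def2-TZVP//B3LYP-D3(BJ)/def2-SVP in the gas phase. We also note a reaction energy that comes to -4.3 kcal/mol between the minima at the two ends of the path, in electronic energy at B3LYP-D3(BJ)/def2-SVP in the gas phase. The molecules apart show a reaction energy that comes to -3.9 kcal/mol between the separate, relaxed molecules of the two sides, in electronic energy at ωB97M-V/def2-TZVP//B3LYP-D3(BJ)/def2-SVP in the gas phase. The blind forecast of -4.0 kcal/mol for the reaction energy in electronic energy between the separate, relaxed molecules of the two sides at ωB97M-V/def2-TZVP//B3LYP-D3(BJ)/def2-SVP in the gas phase was 0.1 kcal/mol too low, which counts as a hit.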